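The ring of reacting atoms at the saddle point of `C[CH:9]=[N+:2]=[N-:3].COC[CH:4]=[C:5](C)C>>COC[C@H:4]1[N:3]=[N:2][C@H:9](C)[C:5]1(C)C` has five members: C9, N2, N3, C4 and C5. As drawn, from left to right, this step is a 1,3-dipolar cycloaddition of a diazo compound to an alkene. In `C[CH:9]=[N+:2]=[N-:3]`, C9 carries a methyl group and a hydrogen and is joined to N2, and N3 stands at the end of the chain. In `COC[CH:4]=[C:5](C)C`, C4 carries the methoxymethyl group and C5 carries two methyl groups. Going from these two molecules to `COC[C@H:4]1[N:3]=[N:2][C@H:9](C)[C:5]1(C)C`, C9-C5 forms and N3-C4 forms. C9-N2 drops to a single bond, and C5-C4 drops to a single bond. The drawn product holds a five-membered ring with two nitrogen atoms side by side, and C5 stands in that ring between C4 and C9 with its two methyl groups.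

The saddle point and the minima on both sides were optimised at B3LYP-D3(BJ)/def2-SVP. Every other level in this account is a single point on those geometries. For the energies, here the level is B3LYP-D3(BJ)/def2-SVP in the gas phase, energies are told in electronic energy and a barrier is measured from the separated molecules, save where something else is named. How high is the barrier of this step? How far does the number differ when the level changes and the geometries stay? Which way does each change of level take it?

Five other levels stand beside the geometry's own. In the opening comparison, from B3LYP-D3(BJ)/def2-SVP to B3LYP/6-31G(d)//B3LYP-D3(BJ)/def2-SVP the barrier, counted from the separated molecules, rises by 8.6 kcal/mol; both barriers are in electronic energy in the gas phase. With the basis set held at that of the geometry, from B3LYP-D3(BJ)/def2-SVP to PBE0-D3(BJ)/def2-SVP//B3LYP-D3(BJ)/def2-SVP the barrier, counted from the separated molecules, moves by 0.1 kcal/mol: the two values count as about the same; both barriers are in electronic energy in the gas phase. Two of the levels share one basis set, and for the first of this pair, from B3LYP-D3(BJ)/def2-SVP to M06-2X/def2-TZVP//B3LYP-D3(BJ)/def2-SVP the barrier, counted from the separated molecules, rises by 5.5 kcal/mol; both barriers are in electronic energy in the gas phase. For the second of the pair, from B3LYP-D3(BJ)/def2-SVP to ωB97M-V/def2-TZVP//B3LYP-D3(BJ)/def2-SVP the barrier, counted from the separated molecules, rises by 4.0 kcal/mol; both barriers are in electronic energy in the gas phase. The remaining level has a basis set of its own, and there from B3LYP-D3(BJ)/def2-SVP to ωB97X-D/6-311+G(d,p)//B3LYP-D3(BJ)/def2-SVP the barrier, counted from the separated molecules, rises by 3.8 kcal/mol; both barriers are in electronic energy in the gas phase.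

The barriers themselves come in the same order. The calculation starts from a barrier of 13.2 kcal/mol at B3LYP-D3(BJ)/def2-SVP in the gas phase, in electronic energy, above the separated molecules. The series continues with a barrier of 21.8 kcal/mol at B3LYP/6-31G(d)//B3LYP-D3(BJ)/def2-SVP in the gas phase, in electronic energy, above the separated molecules. Next comes a barrier of 13.3 kcal/mol at PBE0-D3(BJ)/def2-SVP//B3LYP-D3(BJ)/def2-SVP in the gas phase, in electronic energy, above the separated molecules. The pair with the shared basis set opens with a barrier of 18.7 kcal/mol at M06-2X/def2-TZVP//B3LYP-D3(BJ)/def2-SVP in the gas phase, in electronic energy, above the separated molecules. Beside it stands a barrier of 17.2 kcal/mol at ωB97M-V/def2-TZVP//B3LYP-D3(BJ)/def2-SVP in the gas phase, in electronic energy, above the separated molecules. The series closes with a barrier of 17.0 kcal/mol at ωB97X-D/6-311+G(d,p)//B3LYP-D3(BJ)/def2-SVP in the gas phase, in electronic energy, above the separated molecules.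

Now the reaction energies, in the same order of levels. The computed series opens with a -32.9 kcal/mol reaction energy at B3LYP-D3(BJ)/def2-SVP in the gas phase, in electronic energy, between the separate, relaxed molecules of the two sides. Behind it stands a -26.6 kcal/mol reaction energy at B3LYP/6-31G(d)//B3LYP-D3(BJ)/def2-SVP in the gas phase, in electronic energy, between the separate, relaxed molecules of the two sides. Next comes a -40.6 kcal/mol reaction energy at PBE0-D3(BJ)/def2-SVP//B3LYP-D3(BJ)/def2-SVP in the gas phase, in electronic energy, between the separate, relaxed molecules of the two sides. The pair with the shared basis set opens with a -35.4 kcal/mol reaction energy at M06-2X/def2-TZVP//B3LYP-D3(BJ)/def2-SVP in the gas phase, in electronic energy, between the separate, relaxed molecules of the two sides. Beside it stands a -39.2 kcal/mol reaction energy at ωB97M-V/def2-TZVP//B3LYP-D3(BJ)/def2-SVP in the gas phase, in electronic energy, between the separate, relaxed molecules of the two sides. The series ends with a -39.3 kcal/mol reaction energy at ωB97X-D/6-311+G(d,p)//B3LYP-D3(BJ)/def2-SVP in the gas phase, in electronic energy, between the separate, relaxed molecules of the two sides.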